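On the left of `C[Si:9](C)(C)[O:1]/[CH:6]=[CH:8]\[C:7](c1ccccn1)=[O:2]>>C[Si:9](C)(C)[O:2]/[C:7](c1ccccn1)=[CH:8]\[CH:6]=[O:1]`, a trimethylsilyl group sits on O1, and a pyridine ring, joined through the ring carbon next to its nitrogen, sits on C7. C6 and C8 each carry one hydrogen, and C7 bears O2 as a carbonyl oxygen.

As drawn, from left to right, this step is a 1,5-shift of a silyl group between the two oxygens of a silyl enol ether of a 1,3-dicarbonyl compound.

How is the reactant put together? Si9 bears three methyl groups and is bonded to O1. O1 is bonded to C6, a double bond joins C6 to C8, and a single bond joins C8 to the carbonyl carbon C7. As drawn, O1 and C7 stand on the same side of the double bond between C6 and C8. The chain from O1 to O2 runs through C6, C8 and C7: five atoms, with an oxygen at each end.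

Which bonds to silicon change? O2-Si9 forms and O1-Si9 breaks. Si9 bears its three methyl groups on both sides of the reaction as drawn.

Which bonds along the chain change? C7-C8 rises to a double bond and C6-O1 rises to a double bond. O2-C7 drops to a single bond and C8-C6 drops to a single bond.

What is new in the product? The silyl group stands on O2, and C7 bears that oxygen and the pyridine ring at the new double bond between C7 and C8. C6 is an aldehyde carbon with O1 as its carbonyl oxygen. As drawn, O2 and C6 stand on the same side of the new double bond.

The geometries come from B3LYP-D3(BJ)/def2-SVP; the barriers, electronic energies in the gas phase, count from the reactant at its lowest located minimum. -0.2 kcal/mol: by so much this step's barrier moves from B3LYP-D3(BJ)/def2-SVP, 11.1 kcal/mol, to ωB97M-V/def2-TZVP, 10.9 kcal/mol. Its class, 100 steps computed alike, has a median of +0.1 kcal/mol for that change, with eight of ten from -0.4 kcal/mol to +0.6 kcal/mol: this step lies inside that span. Between B3LYP-D3(BJ)/def2-SVP and ωB97M-V/def2-TZVP the class's median move is small, +0.1 kcal/mol: on a next step of this class computed alike it is the allowance that counts: 0.5 kcal/mol around the barrier at B3LYP-D3(BJ)/def2-SVP with the median added, as in eight of ten or more of these steps. For this step the sum is 11.2 kcal/mol and the barrier at ωB97M-V/def2-TZVP 10.9 kcal/mol: 0.3 kcal/mol apart, within the allowance; without the median added the miss is 0.2 kcal/mol; this step is itself among the 100 steps counted.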